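Start with what sits on the reacting atoms. In methyl isocyanate, `C[N:6]=[C:5]=O`, N6 carries the methyl group and a double bond to C5, and C5 carries a second double bond, to oxygen. In the diimine of glyoxal, `[H]/N=[CH:1]\[CH:3]=N/[H]`, a single bond joins C1 and C3, and each of these carbons carries one hydrogen and a double bond to an imine nitrogen that bears a hydrogen. The step as drawn is `C[N:6]=[C:5]=O.[H]/N=[CH:1]\[CH:3]=N/[H]>>[H]/N=[CH:1]\[N:6](C)[C:5](=O)/[CH:3]=N\[H]`. The steps of one class all share one pattern of changing bonds between the same elements; in this step a carbon-carbon bond forms, a carbon-nitrogen bond forms, a carbon-carbon bond breaks and a carbon-nitrogen double bond becomes a single bond; the members are steps that start from two molecules, taken from a public data set and computed anew. The sorting looks at the changing bonds and at which of them share an atom, at nothing beyond in the molecules; the members hold up to 10 non-hydrogen atoms.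

C3-C1 breaks, parting the two imine carbons. C5-C3 forms, joining the isocyanate carbon to one of them, and N6-C1 forms, joining the isocyanate nitrogen to the other. N6-C5 drops to a single bond. At the saddle point, C1, C3, C5 and N6 form a ring of four atoms. The product, `[H]/N=[CH:3]\[C:5](=O)[N:6](C)/[CH:1]=N\[H]`, is an open chain in which the isocyanate unit stands between the two imine carbons: C5 is now an amide carbon bearing its oxygen, N6 and C3, and N6 is an amide nitrogen bearing the methyl group, C5 and C1.

On geometries from B3LYP-D3(BJ)/def2-SVP throughout: electronic energies in the gas phase, with barriers from the separated molecules. At B3LYP-D3(BJ)/def2-SVP this step's barrier is 68.5 kcal/mol, at ωB97M-V/def2-TZVP 72.0 kcal/mol: a move by +3.5 kcal/mol. Its class, 44 steps computed alike, has a median of +5.5 kcal/mol for that change, with eight of ten from +3.4 kcal/mol to +7.5 kcal/mol: this step lies inside that span. The barrier at ωB97M-V/def2-TZVP of a next step computed alike is estimated by its barrier at B3LYP-D3(BJ)/def2-SVP with the class's median added, give or take 2.1 kcal/mol: eight of ten or more of the counted steps lay inside. Left as it stands, this step's 68.5 kcal/mol at B3LYP-D3(BJ)/def2-SVP lies 3.5 kcal/mol from its barrier at ωB97M-V/def2-TZVP; adding the median gives 74.0 kcal/mol and leaves 2.0 kcal/mol: within the allowance. The 44 steps counted include this step.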